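I see `C(C)CNC(c1c([c:3]nn1C)N(C(c1c(Cl)cc(Cl)cc1)=O)C[CH:2]=[CH2:4])=O>>Cn1c(c2[c:3]([C@@H:2]([CH2:4])CN2C(c2ccc(Cl)cc2Cl)=O)n1)C(=O)NCCC` on the board: what changes here, and how hard is it?

Let us take the bonds. One new bond has to form, C2-C3, joining the radical carbon C3 to the inner carbon of the allyl double bond. Nothing has to break outright, but C4-C2 drops to a single bond. In the product, C4 is a methylene carbon outside the new ring, and it carries the unpaired electron.

As drawn, the step is a closure of a five-membered ring by an aryl radical at an allyl group.

Now look at what sits around those atoms. C3 belongs to the ring with the two adjacent nitrogens and carries no hydrogen. Its neighbours are a ring nitrogen and the ring carbon that bears the amide nitrogen. C2 carries one hydrogen and is tied through a methylene group to that same amide nitrogen, which also bears the dichlorobenzoyl group. So C2 and C3 belong to one molecule, and the ring that closes holds C2, C3, the methylene carbon, the amide nitrogen and the ring carbon. Two of the other ring atoms carry a methyl group and the propyl amide.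

How far apart are C2 and C3 in the transition structure, and how much has the double bond stretched there? The allyl double bond shows a C4-C2 distance of 1.32 Å at the path's reactant end. The transition state has a C2-C3 distance of 2.22 Å at the saddle point and C4-C2 measuring 1.35 Å in the transition structure. The closed ring has C2-C3 of length 1.50 Å at the end of the path and C4-C2 measuring 1.48 Å at the path's product end.

Now for the energy: what is the barrier, and where does the step finish? Behind geometries and energies stands the neural network potential OrbMol v2. Note that gas-phase electronic energy is meant, measured from the starting minimum. The computation finds a barrier that comes to 6.9 kcal/mol. For the step as a whole there is a reaction energy that comes to -32.7 kcal/mol between the minima at either end. The path was followed from one starting conformer. The potential approximates ωB97M-V/def2-TZVPD.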